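One bond has to be made and one broken in `CCC[C:6](=[O:3])/[CH:9]=[CH:8]\[O:7][SiH3:4]>>CCC/[C:6]([O:3][SiH3:4])=[CH:9]/[CH:8]=[O:7]`: O3-Si4 forms and O7-Si4 breaks. The silyl group leaves O7, which sits on C8, and arrives at O3, which sits on C6, with C9 between those two carbons. The rest of the skeleton has to answer as well. C6-C9 rises to a double bond and C8-O7 rises to a double bond, while O3-C6 drops to a single bond and C9-C8 drops to a single bond. The propyl chain on C6 stays as it is in both structures. The step drawn here, read from left to right, is a 1,5-shift of a silyl group between the two oxygens of a silyl enol ether of a 1,3-dicarbonyl compound.

A sceptic who hears "the barrier" of this step asks first what the phrase refers to. One saddle point can carry several numbers, all correct. What kind of energy is meant? From which point on the path does the count begin? Which level of theory stands behind the value, and on whose geometries? How far does the value travel when the level or the surrounding medium is changed? Each of these has to be settled before a figure means anything.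

Let the convention be plain: what follows is electronic energy at ωB97M-V/def2-TZVP on geometries from B3LYP-D3(BJ)/def2-SVP in the gas phase wherever nothing else is named, with each barrier counted from the reactant at its lowest located minimum. With that fixed, the step faces a 5.8 kcal/mol barrier in electronic energy above the reactant at its lowest located minimum at ωB97M-V/def2-TZVP//B3LYP-D3(BJ)/def2-SVP in the gas phase.

One molecule takes part, so the question of the zero comes down to which minimum is meant. The minimum at the reactant end of the path is a starting point of its own, and from it the calculation reports a 5.8 kcal/mol barrier in electronic energy above the minimum at the reactant end of the path at ωB97M-V/def2-TZVP//B3LYP-D3(BJ)/def2-SVP in the gas phase.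

Does the value hang on the level of theory? Keep the geometries fixed and change the level alone. The barrier in electronic energy above the reactant at its lowest located minimum in the gas phase, always with the saddle point and the minima on both sides as optimised at B3LYP-D3(BJ)/def2-SVP, comes to 5.8 kcal/mol at B3LYP-D3(BJ)/def2-SVP, 5.4 kcal/mol at B3LYP/6-31G(d), 4.6 kcal/mol at PBE0-D3(BJ)/def2-SVP, 6.2 kcal/mol at ωB97X-D/def2-SVP and 5.8 kcal/mol at ωB97M-V/def2-TZVP. Each of these can then be held against the level that produced the geometries. Going from B3LYP-D3(BJ)/def2-SVP to B3LYP/6-31G(d)//B3LYP-D3(BJ)/def2-SVP, in electronic energy in the gas phase, moves the barrier, counted from the reactant at its lowest located minimum, by 0.4 kcal/mol, which counts as about the same. Next in line, going from B3LYP-D3(BJ)/def2-SVP to PBE0-D3(BJ)/def2-SVP//B3LYP-D3(BJ)/def2-SVP, in electronic energy in the gas phase, lowers the barrier, counted from the reactant at its lowest located minimum, by 1.2 kcal/mol. Last among the levels, going from B3LYP-D3(BJ)/def2-SVP to ωB97X-D/def2-SVP//B3LYP-D3(BJ)/def2-SVP, in electronic energy in the gas phase, moves the barrier, counted from the reactant at its lowest located minimum, by 0.4 kcal/mol, which counts as about the same.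

What does a surrounding medium do to the saddle point? Four continuum treatments address that. First, going from the gas phase to a conductor-like polarizable continuum model of toluene at B3LYP-D3(BJ)/def2-SVP, in electronic energy, moves the barrier, counted from the reactant at its lowest located minimum, by 0.8 kcal/mol, which counts as about the same. Second, going from the gas phase to the SMD (solvation model based on density) continuum model of toluene at B3LYP-D3(BJ)/def2-SVP, in electronic energy, moves the barrier, counted from the reactant at its lowest located minimum, by 0.8 kcal/mol, which counts as about the same. Third, going from the gas phase to a conductor-like polarizable continuum model of acetonitrile at B3LYP-D3(BJ)/def2-SVP, in electronic energy, lowers the barrier, counted from the reactant at its lowest located minimum, by 1.5 kcal/mol. Fourth, going from the gas phase to the SMD (solvation model based on density) continuum model of acetonitrile at B3LYP-D3(BJ)/def2-SVP, in electronic energy, lowers the barrier, counted from the reactant at its lowest located minimum, by 1.8 kcal/mol.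

Where does the step lead, once the silicon has reached O3? The step shows a 0.5 kcal/mol reaction energy in electronic energy between the minima at the two ends of the path at B3LYP-D3(BJ)/def2-SVP in the gas phase. The path ends on a 0.6 kcal/mol reaction energy in electronic energy between the minima at the two ends of the path at ωB97M-V/def2-TZVP//B3LYP-D3(BJ)/def2-SVP in the gas phase.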